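What can be trusted before any number arrives is the drawing. The step is `C[C:2]1(C)[O:6][CH:4]=[C:5]1c1ccc(C#N)cc1>>C[C:2](C)=[C:5](c1ccc(C#N)cc1)[CH:4]=[O:6]`. The reactant is a four-membered ring. Two methyl groups sit on C2, and O6 joins C2 to C4. C4 carries one hydrogen and is double-bonded to C5, and C5 bears a phenyl ring with a cyano group at its para position. O6-C2 breaks. O6-C4 rises to a double bond, C5-C2 rises to a double bond, and C4-C5 drops to a single bond. As drawn, from left to right, this step is a four-electron ring opening of a 2H-oxete.

What has to be known next? How high is the climb to the saddle point, and is there one answer or several? A height means nothing until its terms are fixed: barriers are counted from the reactant at its lowest located minimum; unless something else is named they are given in electronic energy, in the gas phase, at ωB97M-V/def2-TZVP//B3LYP-D3(BJ)/def2-SVP. On those terms, the step faces a barrier in electronic energy above the reactant at its lowest located minimum at ωB97M-V/def2-TZVP//B3LYP-D3(BJ)/def2-SVP in the gas phase that comes to 27.7 kcal/mol.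

Is that bare electronic figure the one to quote? A sceptic asks what it leaves out. Zero-point energy is the vibrational energy a molecule keeps even in its lowest vibrational state. With that term included, the step has a barrier in electronic energy with zero-point energy above the reactant at its lowest located minimum at ωB97M-V/def2-TZVP//B3LYP-D3(BJ)/def2-SVP in the gas phase that comes to 25.9 kcal/mol. What of enthalpy? The calculation reports a barrier in enthalpy above the reactant at its lowest located minimum at ωB97M-V/def2-TZVP//B3LYP-D3(BJ)/def2-SVP in the gas phase that comes to 25.9 kcal/mol. And free energy? The step carries a barrier in free energy (harmonic, 1 atm) above the reactant at its lowest located minimum at ωB97M-V/def2-TZVP//B3LYP-D3(BJ)/def2-SVP in the gas phase that comes to 25.9 kcal/mol. Seen as a shift, going from electronic energy to free energy (harmonic, 1 atm) at B3LYP-D3(BJ)/def2-SVP in the gas phase lowers the barrier, counted from the reactant at its lowest located minimum, by 1.8 kcal/mol. How much hangs on the treatment of low modes? With those modes treated separately, the step has a barrier in free energy (low modes after Grimme, 1 atm) above the reactant at its lowest located minimum at ωB97M-V/def2-TZVP//B3LYP-D3(BJ)/def2-SVP in the gas phase that comes to 25.8 kcal/mol. Seen as a shift again, going from electronic energy to free energy (low modes after Grimme, 1 atm) at B3LYP-D3(BJ)/def2-SVP in the gas phase lowers the barrier, counted from the reactant at its lowest located minimum, by 1.9 kcal/mol. Does the standard state matter as well? Moving the harmonic free energy to the other standard state brings a barrier in free energy (harmonic, 1 M) above the reactant at its lowest located minimum at ωB97M-V/def2-TZVP//B3LYP-D3(BJ)/def2-SVP in the gas phase that comes to 25.9 kcal/mol. The low-mode treatment at that standard state brings a barrier in free energy (low modes after Grimme, 1 M) above the reactant at its lowest located minimum at ωB97M-V/def2-TZVP//B3LYP-D3(BJ)/def2-SVP in the gas phase that comes to 25.8 kcal/mol.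

What happens when the same geometries are taken to other methods? With the saddle point and the minima on both sides kept as optimised at B3LYP-D3(BJ)/def2-SVP, the barrier in electronic energy above the reactant at its lowest located minimum in the gas phase comes to 23.9 kcal/mol at B3LYP-D3(BJ)/def2-SVP, 23.4 kcal/mol at B3LYP-D3(BJ)/6-31G(d), 30.1 kcal/mol at M06-2X/def2-TZVP and 27.7 kcal/mol at ωB97M-V/def2-TZVP. Two of these values can also be read as shifts. For the first, set against B3LYP-D3(BJ)/def2-SVP, B3LYP-D3(BJ)/6-31G(d)//B3LYP-D3(BJ)/def2-SVP moves the barrier, counted from the reactant at its lowest located minimum, by 0.5 kcal/mol, which counts as about the same, both in electronic energy in the gas phase. For the second, set against B3LYP-D3(BJ)/def2-SVP, M06-2X/def2-TZVP//B3LYP-D3(BJ)/def2-SVP raises the barrier, counted from the reactant at its lowest located minimum, by 6.2 kcal/mol, both in electronic energy in the gas phase.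

What does a surrounding medium do to the count? Two continuum treatments cover each of two solvents. For the first solvent, going from the gas phase to a conductor-like polarizable continuum model of toluene at B3LYP-D3(BJ)/def2-SVP, in electronic energy, lowers the barrier, counted from the reactant at its lowest located minimum, by 1.3 kcal/mol; and going from the gas phase to the SMD (solvation model based on density) continuum model of toluene at B3LYP-D3(BJ)/def2-SVP, in electronic energy, lowers the barrier, counted from the reactant at its lowest located minimum, by 1.2 kcal/mol. For the second solvent, going from the gas phase to a conductor-like polarizable continuum model of acetonitrile at B3LYP-D3(BJ)/def2-SVP, in electronic energy, lowers the barrier, counted from the reactant at its lowest located minimum, by 2.4 kcal/mol; and going from the gas phase to the SMD (solvation model based on density) continuum model of acetonitrile at B3LYP-D3(BJ)/def2-SVP, in electronic energy, lowers the barrier, counted from the reactant at its lowest located minimum, by 2.4 kcal/mol.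

Where does the step lead, once the saddle point is passed? The ring opening shows a -17.8 kcal/mol reaction energy in electronic energy between the minima at the two ends of the path at B3LYP-D3(BJ)/def2-SVP in the gas phase. The ring opening also shows a -15.7 kcal/mol reaction energy in electronic energy between the minima at the two ends of the path at ωB97M-V/def2-TZVP//B3LYP-D3(BJ)/def2-SVP in the gas phase.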